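The bonds to be made in `FC(F)(F)[C:2]#[N+:5][S-:8].FC(F)(F)[C:4]#[CH:9]>>FC(F)(F)[c:2]1[n:5][s:8][cH:9][c:4]1C(F)(F)F` are C2-C4 and S8-C9; none has to be broken, and C2-N5 and C4-C9 join the same atoms on both sides of the arrow. The step drawn here, read from left to right, is a 1,3-dipolar cycloaddition of a nitrile sulfide to an alkyne.

The nitrile sulfide `FC(F)(F)[C:2]#[N+:5][S-:8]` holds a chain of three atoms, C2, N5 and S8. C2 is joined to N5 by a triple bond as drawn, and its one further neighbour is the carbon of a trifluoromethyl group. N5 stands between C2 and S8 and carries a formal positive charge. S8 is bonded to N5 alone and carries a formal negative charge. This molecule has no hydrogen atom. The alkyne `[CH:9]#[C:4]C(F)(F)F` has its triple bond between C4 and C9. C4 bears the second trifluoromethyl group of the reaction, and C9 is the terminal carbon, bearing one hydrogen. The two ends of the alkyne therefore differ, and the drawn reaction pairs them in one particular way: C2 of the nitrile sulfide bonds to C4, the alkyne carbon with the trifluoromethyl group, while S8 bonds to C9, the alkyne carbon with the hydrogen. The two carbons that bear trifluoromethyl groups thus become direct neighbours.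

The new C2-C4 and S8-C9 bonds close the five-membered ring of `FC(F)(F)[c:4]1[cH:9][s:8][n:5][c:2]1C(F)(F)F`, which runs C2, N5, S8, C9, C4. Sulfur now has two ring neighbours, and the drawn product has neither formal charges nor a triple bond.

Both barriers count from the separated molecules, at B3LYP-D3(BJ)/def2-SVP in the gas phase, with geometries and harmonic frequencies of that level; in this class two molecules meet at the saddle point. The energy that vibrations keep at absolute zero, the zero-point energy, differs between starting point and saddle point: that difference is added. 2.0 kcal/mol in electronic energy, 2.6 kcal/mol with zero-point energy: a correction of +0.6 kcal/mol. Four in five of 337 counted reactions of the class show a correction from +0.3 kcal/mol to +0.8 kcal/mol, median +0.5 kcal/mol. What to try on a further reaction of the class: add 0.5 kcal/mol, allow a margin of 0.3 kcal/mol; at least four cases in five stayed inside that. 2.0 kcal/mol plus 0.5 kcal/mol makes 2.5 kcal/mol; computed: 2.6 kcal/mol; the gap, 0.1 kcal/mol, lies inside the margin.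

How often such an estimate holds was counted on some computed cases of the class; for further cases it may hold less often.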